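A: Look at the drawing first: `c1c(/N=C/C2CC[C@H](C)N3C(=O)C(=CNC3=2)[C:8](=O)[O-:9])ccc(Br)c1.[CH2:6](c1ccc(F)cc1)[Br:1]>>C1[C@@H](N2C(NC=C(C2=O)[C:8]([O:9][CH2:6]c2ccc(cc2)F)=O)=C(C1)/C=N/c1ccc(cc1)Br)C.[Br-:1]`. In the substrate, O9 is a carboxylate oxygen with the negative charge, on C8, and C8 hangs on a ring carbon next to a ring carbonyl. In the fluorobenzyl bromide, C6 is a methylene carbon that bears Br1 and a benzene ring with fluorine in the para position.

B: Which bonds have to change?

A: O9-C6 forms and C6-Br1 breaks. In kind, the step is a displacement of halide from an alkyl halide by a carboxylate.

B: What would one expect from the structures alone?

A: The forecaster reasoned that O9 should attack C6 from the rear. The forecaster expected a clearly exothermic step, which should favour an early transition state and hold the barrier down. It reasoned that the benzene ring should help by conjugating with the developing p orbital at C6. The forecaster mistakenly thought the conjugated ring framework should spread the charge of O9, which resonance shares only with the other carboxylate oxygen, and so expected O9 to be a somewhat weaker nucleophile than a simple alkyl carboxylate. The forecaster pictured an early but fairly loose transition state, with C6-Br1 stretched and O9-C6 beyond a finished carbon-oxygen single bond.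

B: What does the saddle point look like?

A: The transition state shows O9-C6 measuring 2.08 Å and C6-Br1 at 2.45 Å in the transition structure. For scale, the computation shows a C6-Br1 separation of 1.96 Å at the path's start and O9-C6 measuring 1.45 Å in the path's last minimum. The blind forecast of 2.07 Å for O9-C6 in the transition state is 0.01 Å shorter than the calculated value. The guess of 2.33 Å for C6-Br1 is 0.12 Å shorter than the calculated value.

B: What angle do O9, C6 and Br1 make?

A: The optimised structure has an angle O9-C6-Br1 of 168° at the saddle.

B: And the bonding there?

A: GFN2-xTB supplied charges and Wiberg bond orders. The saddle point carries a bond order of 0.27 for O9-C6 in the transition structure and a bond order of 0.51 for C6-Br1. On the carboxylate group, the computation gives a bond order of 1.41 for C8-O9.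

B: Which partner gives electrons?

A: The substrate has given up charge at the transition state, and the fluorobenzyl bromide has taken up charge at the transition state.

B: How high is the climb?

A: The neural network potential OrbMol v2 produced both energies and geometries. Gas-phase electronic energy is meant, counted from the partners' complex, save where noted. The step has a 14.7 kcal/mol barrier. The blind guess of 11.0 kcal/mol for the barrier lies 3.7 kcal/mol under the calculated value. The path was followed from a single initial conformer. The potential was trained to match ωB97M-V in def2-TZVPD.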